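The bonds to be made and broken stand in `CC[CH2:2][C:6]Cl>>CC/[CH:2]=[CH:6]\Cl`: H2-C6 forms and H2-C2 breaks. H2 leaves C2 and ends on C6, the carbon that bears the chlorine. C2-C6 rises to a double bond, and the ethyl group on C2 stays where it is.

The step drawn here, read from left to right, is a 1,2-shift of hydrogen in a singlet carbene.

Where do the structures behind the energies come from? The saddle point and the minima on both sides were optimised at B3LYP-D3(BJ)/def2-SVP in gas phase, and every other level named below is a single point on those geometries.

Two questions remain open. How high is the barrier for the passage of H2 from C2 to C6, and how far does that number differ from one level to another? Energies are given in electronic energy at B3LYP-D3(BJ)/def2-SVP in the gas phase and a barrier is counted from the reactant at its lowest located minimum, unless something else is named.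

What does each single point do to the barrier? Two levels come first, on a basis set other than that of the geometry. In the calculation, from B3LYP-D3(BJ)/def2-SVP to B3LYP/6-31G(d)//B3LYP-D3(BJ)/def2-SVP the barrier, counted from the reactant at its lowest located minimum, moves by 0.5 kcal/mol: the two values count as about the same (this shift includes the effect of dropping the dispersion correction); both barriers are in electronic energy in the gas phase. Next, from B3LYP-D3(BJ)/def2-SVP to B3LYP-D3(BJ)/6-31G(d)//B3LYP-D3(BJ)/def2-SVP the barrier, counted from the reactant at its lowest located minimum, rises by 1.2 kcal/mol; both barriers are in electronic energy in the gas phase.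

Then the basis set alone changes. Here, from B3LYP-D3(BJ)/def2-SVP to B3LYP-D3(BJ)/def2-TZVP//B3LYP-D3(BJ)/def2-SVP the barrier, counted from the reactant at its lowest located minimum, moves by 0.1 kcal/mol: the two values count as about the same; both barriers are in electronic energy in the gas phase.

Two other functionals remain, both on the basis set just reached. For the first of them, from B3LYP-D3(BJ)/def2-SVP to M06-2X/def2-TZVP//B3LYP-D3(BJ)/def2-SVP the barrier, counted from the reactant at its lowest located minimum, falls by 1.6 kcal/mol; both barriers are in electronic energy in the gas phase. For the second, from B3LYP-D3(BJ)/def2-SVP to PBE0-D3(BJ)/def2-TZVP//B3LYP-D3(BJ)/def2-SVP the barrier, counted from the reactant at its lowest located minimum, falls by 2.0 kcal/mol; both barriers are in electronic energy in the gas phase.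

With the shifts settled, what are the barriers themselves? Taking the geometry's own level first and the others in the same order, level after level on the same structures (the saddle point and the minima on both sides, from B3LYP-D3(BJ)/def2-SVP), the barrier in electronic energy above the reactant at its lowest located minimum in the gas phase reads 8.5 kcal/mol at B3LYP-D3(BJ)/def2-SVP, 9.0 kcal/mol at B3LYP/6-31G(d), 9.7 kcal/mol at B3LYP-D3(BJ)/6-31G(d), 8.6 kcal/mol at B3LYP-D3(BJ)/def2-TZVP, 6.9 kcal/mol at M06-2X/def2-TZVP and 6.5 kcal/mol at PBE0-D3(BJ)/def2-TZVP.

What energy separates the reactant from the product? The geometry's own level gives a -61.8 kcal/mol reaction energy at B3LYP-D3(BJ)/def2-SVP in the gas phase, in electronic energy, between the reactant and the product, each at its lowest located minimum. The first single point gives a -62.3 kcal/mol reaction energy at B3LYP/6-31G(d)//B3LYP-D3(BJ)/def2-SVP in the gas phase, in electronic energy, between the reactant and the product, each at its lowest located minimum. The next one brings a -61.8 kcal/mol reaction energy at B3LYP-D3(BJ)/6-31G(d)//B3LYP-D3(BJ)/def2-SVP in the gas phase, in electronic energy, between the reactant and the product, each at its lowest located minimum. Then comes a -60.9 kcal/mol reaction energy at B3LYP-D3(BJ)/def2-TZVP//B3LYP-D3(BJ)/def2-SVP in the gas phase, in electronic energy, between the reactant and the product, each at its lowest located minimum. The two other functionals close the series, the first with a -61.7 kcal/mol reaction energy at M06-2X/def2-TZVP//B3LYP-D3(BJ)/def2-SVP in the gas phase, in electronic energy, between the reactant and the product, each at its lowest located minimum. The second ends on a -61.6 kcal/mol reaction energy at PBE0-D3(BJ)/def2-TZVP//B3LYP-D3(BJ)/def2-SVP in the gas phase, in electronic energy, between the reactant and the product, each at its lowest located minimum.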